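Notes to self on this one, so I can follow it again later. Start with the alkyne `[CH:4]#[C:2]C(C)(C)C`: the tert-butyl group sits on C2, and C4 at the other end of the triple bond carries its own hydrogen. Next to C2 stands a carbon with three methyl groups on it; next to C4 stands nothing but that hydrogen. The borane `[BH:6]1OCCO1` is a five-membered ring. B6 sits between the two ring oxygens and holds H6.

Written with labels, the whole thing is `CC(C)(C)[C:2]#[CH:4].C1CO[BH:6]O1>>CC(C)(C)[C:2](=[CH2:4])[B:6]1OCCO1`. As drawn, from left to right, this step is a hydroboration of an alkyne by a free monomeric borane, boron and hydrogen adding to one side over four centres. Reading across the arrow, B6 ends up on C2, the carbon with the tert-butyl group, and H6 ends up on C4, which now has two hydrogens. So C2-B6 forms, C4-H6 forms and B6-H6 breaks: two bonds form and one breaks. C2-C4 is drawn triple on the left and double on the right. The two oxygens stay on B6 on both sides of the arrow, so the ring comes through the drawing whole.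

Before any numbers, the conventions for these notes. Unless the sentence names something else, read every energy as electronic energy at B3LYP-D3(BJ)/def2-SVP in the gas phase and every barrier as measured from the complex of the two partners. By bond order is meant the Wiberg bond order in the IAO basis, by charge the IAO charge.

Then to the path itself, read from the reactant end. Look at C2 against B6, and at H6 against B6 and C4. 3% into the stretch of the path in which the bonds change, the electronic energy at B3LYP-D3(BJ)/def2-SVP in the gas phase stands at 21.2 kcal/mol above the complex of the two partners; C2-B6 is 2.41 Å long (bond order 0.13), C4-H6 is 2.30 Å long (0.00), B6-H6 is 1.20 Å long (0.92).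

How do C2-B6, C4-H6 and B6-H6 stand at the next point worth a look? 49% into that stretch the energy stands at 35.7 kcal/mol; C2-B6 is 1.84 Å long (bond order 0.45), C4-H6 is 1.84 Å long (0.09), B6-H6 is 1.25 Å long (0.75). At 49% of that stretch the path is not yet at its end: the energy there lies 79.6 kcal/mol above the minimum at the product end of the path. The step comes with a -43.9 kcal/mol reaction energy in electronic energy between the minima at the two ends of the path at B3LYP-D3(BJ)/def2-SVP in the gas phase.

How high is the barrier? The path passes over a barrier that comes to 36.6 kcal/mol in electronic energy above the complex of the two partners at B3LYP-D3(BJ)/def2-SVP in the gas phase. Beside it stands a barrier that comes to 37.9 kcal/mol in electronic energy above the complex of the two partners at ωB97M-V/def2-TZVP//B3LYP-D3(BJ)/def2-SVP in the gas phase. As for its shape, the path runs in one stage.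

Where does the transition state lie? 55% of the stretch of the path in which the bonds change lies before the transition state. For C2-B6, C4-H6 and B6-H6 as a set, early or late is judged here by the bond orders: on average the three forming and breaking bonds have come 34% of their way at the transition state (early under 40%, late over 60%), which makes it early; the place on the way, in per cent of the stretch, is a second measure.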